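This case has to be read from what the forecaster had in hand: the two drawn molecules, the bonds that change, the level and the medium. It had no number of the calculation; no length, no charge, no orbital energy and no barrier was open to it. The step drawn here, read from left to right, is a [2+2] cycloaddition of two ketenes to a cyclobutane-1,3-dione. Partner A is `O=[C:9]=[CH:6]Cl`, which bears C6 and C9, and partner B is `O=[C:8]=[CH:4]Br`, which bears C4 and C8. In partner A the chlorine stands on C6 and C9 is the central carbon of the ketene; in partner B the bromine stands on C4 and C8 is the central carbon. The two bonds that form are C6-C8 and C9-C4, each joining a halogen-bearing terminal carbon of one molecule to the central carbon of the other. The product as drawn is a four-membered ring with its two carbonyl groups across from each other and a halogen on each of the other two ring carbons.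

The forecaster reasoned that each ketene would be strongly polarized, with an electrophilic central carbon and a nucleophilic terminal carbon. It reasoned that each new bond would join a nucleophilic end to an electrophilic end. The forecaster thought that the halogens would decide which bond runs in front. Chlorine was expected to be the stronger inductive acceptor and to make C9 the more electrophilic site. Bromine was expected to be less withdrawing and more polarizable, which would make C4 the better nucleophile. The forecaster concluded that C9-C4 would be the more advanced bond at the transition state, and that C6-C8 would still be long. The forecaster argued that two molecules coming together would lose translational and rotational freedom, and that this would add to the free energy barrier. It expected halogen substitution to lower the electronic part of the barrier. The forecaster judged that these effects would balance to give its figure for the barrier. The forecaster concluded that one bond largely formed and the other barely begun would place the transition state at a central position overall.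

The calculation locates a saddle point with a single imaginary frequency of 268i cm-1. Its geometry has C6-C8 measuring 1.80 Å at the transition state. The forecast of 2.60 Å for C6-C8 came out 0.80 Å too long. The same structure then has C9-C4 measuring 2.98 Å. The forecast of 1.98 Å for C9-C4 came out 1.00 Å too short. The closed ring has C6-C8 measuring 1.55 Å at the product end of the path and C9-C4 measuring 1.55 Å.

How far have the bonds come at the saddle point? The charges are IAO charges and the bond orders are of Wiberg's kind, in the IAO basis, at B3LYP-D3(BJ)/def2-SVP. The optimised structure has a C6-C8 bond order of 0.57 at the transition state and a C9-C4 bond order of 0.05. Within the two ketene units stand a C6-C9 bond order of 1.28 and a C4-C8 bond order of 1.53. C6-C8 stands at 62% of its change in bond order, and C9-C4 stands at 5% of its change in bond order. On average the two forming bonds stand at 34% of their change in bond order, with a synchronicity of 0.15 at the transition state. In the motion across the saddle point, C6-C8 makes up 84% of the stretching of the two forming bonds in the imaginary mode, and C9-C4 makes up 16% of the stretching of the two forming bonds in the imaginary mode. The blind forecast that the transition state would be central does not hold: the saddle point is early.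

Charge moves between the molecules on the way there. Partner A has given up 0.35 e of charge at the transition state, and partner B has taken up 0.35 e of charge at the transition state. For the frontier orbitals of the separated molecules, the gap from the HOMO of partner A to the LUMO of partner B at B3LYP-D3(BJ)/def2-SVP, 4.2 eV, and the gap from the HOMO of partner B to the LUMO of partner A at B3LYP-D3(BJ)/def2-SVP, 4.4 eV, are about the same.

What remains is the cost of reaching this structure. Energies are given in free energy (low modes after Grimme, 1 atm) at ωB97M-V/def2-TZVP//B3LYP-D3(BJ)/def2-SVP in the gas phase, unless something else is named, and a barrier is counted from the separated molecules. The electronic distortion energy of partner A at B3LYP-D3(BJ)/def2-SVP in the gas phase, 10.2 kcal/mol, is smaller than that of partner B, 26.1 kcal/mol. In the same structure the calculation has an electronic interaction energy of -24.1 kcal/mol between the two distorted partners at the transition state at B3LYP-D3(BJ)/def2-SVP in the gas phase. The whole step carries a reaction energy in free energy (low modes after Grimme, 1 atm) between the separate, relaxed molecules of the two sides at ωB97M-V/def2-TZVP//B3LYP-D3(BJ)/def2-SVP in the gas phase that comes to -15.6 kcal/mol. The climb to the saddle point begins with a barrier of 12.1 kcal/mol in electronic energy above the separated molecules at B3LYP-D3(BJ)/def2-SVP in the gas phase. As a free energy, the climb stands at a barrier of 30.9 kcal/mol in free energy (low modes after Grimme, 1 atm) above the separated molecules at ωB97M-V/def2-TZVP//B3LYP-D3(BJ)/def2-SVP in the gas phase. The blind forecast of 29.0 kcal/mol for the barrier in free energy (low modes after Grimme, 1 atm) above the separated molecules at ωB97M-V/def2-TZVP//B3LYP-D3(BJ)/def2-SVP in the gas phase came out 1.9 kcal/mol too low, which counts as a hit.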